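`COc1cccc([C:3](=[O:6])[N:5](C)[SiH3:4])c1`

Look first at what sits around the reacting atoms. N5 carries a methyl group and the silyl group Si4, and it is bonded to C3. C3 holds the doubly bonded O6 and a benzene ring, which has a methoxy group meta to C3. Drawn in full, the step is `COc1cccc([C:3](=[O:6])[N:5](C)[SiH3:4])c1>>COc1cccc(/[C:3]([O:6][SiH3:4])=[N:5]\C)c1`.

The step drawn here, read from left to right, is a 1,3-shift of a silyl group from nitrogen to oxygen.

Reading the two sides, Si4-O6 forms and Si4-N5 breaks, and N5-C3 rises to a double bond and C3-O6 drops to a single bond.

The forecaster pictured a pentacoordinate silicon bridging N5 and O6. The forecaster reasoned that this bridged geometry would cost the main part of the barrier, and that the leaving and accepting abilities of nitrogen and oxygen would offset part of it. The forecaster judged that the methyl on N5 would anchor silicon more firmly, and that the meta methoxy group would do little. For the energy of the step, the forecaster argued that silicon would prefer oxygen over nitrogen, and that this preference would be the main driver. The forecaster reasoned that the amide would be better stabilised than the product, and that this would work against the driver. The forecaster concluded that the step should run mildly downhill.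

What follows is electronic energy at ωB97M-V/def2-TZVP on geometries from B3LYP-D3(BJ)/def2-SVP in the gas phase wherever nothing else is named, with each barrier counted from the reactant at its lowest located minimum.

The climb comes out as a 9.7 kcal/mol barrier in electronic energy above the reactant at its lowest located minimum at ωB97M-V/def2-TZVP//B3LYP-D3(BJ)/def2-SVP in the gas phase. The blind forecast of 26.0 kcal/mol for the barrier in electronic energy above the reactant at its lowest located minimum at ωB97M-V/def2-TZVP//B3LYP-D3(BJ)/def2-SVP in the gas phase came out 16.3 kcal/mol too high.

The same saddle point can be quoted in other kinds of energy, starting from this bare figure. Next comes a 9.2 kcal/mol barrier in electronic energy with zero-point energy above the reactant at its lowest located minimum at ωB97M-V/def2-TZVP//B3LYP-D3(BJ)/def2-SVP in the gas phase. Enthalpy stands at an 8.8 kcal/mol barrier in enthalpy above the reactant at its lowest located minimum at ωB97M-V/def2-TZVP//B3LYP-D3(BJ)/def2-SVP in the gas phase.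

The free energy of activation is the difference in Gibbs energy between the saddle point and the reactant, the quantity that enters a rate expression. The free-energy scale shows a 9.6 kcal/mol barrier in free energy (harmonic, 1 atm) above the reactant at its lowest located minimum at ωB97M-V/def2-TZVP//B3LYP-D3(BJ)/def2-SVP in the gas phase. Switching the standard state brings a 9.6 kcal/mol barrier in free energy (harmonic, 1 M) above the reactant at its lowest located minimum at ωB97M-V/def2-TZVP//B3LYP-D3(BJ)/def2-SVP in the gas phase. The treatment of low modes enters with a 9.6 kcal/mol barrier in free energy (low modes after Grimme, 1 atm) above the reactant at its lowest located minimum at ωB97M-V/def2-TZVP//B3LYP-D3(BJ)/def2-SVP in the gas phase. Both changes at once bring a 9.6 kcal/mol barrier in free energy (low modes after Grimme, 1 M) above the reactant at its lowest located minimum at ωB97M-V/def2-TZVP//B3LYP-D3(BJ)/def2-SVP in the gas phase.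

Other levels on the same structures come next. On the geometries optimised at B3LYP-D3(BJ)/def2-SVP, the saddle point's and those of the minima on both sides, the barrier in electronic energy above the reactant at its lowest located minimum in the gas phase comes to 11.2 kcal/mol at B3LYP-D3(BJ)/def2-SVP, 10.2 kcal/mol at B3LYP-D3(BJ)/6-31G(d), 10.6 kcal/mol at ωB97X-D/def2-TZVP and 9.7 kcal/mol at ωB97M-V/def2-TZVP. Set against B3LYP-D3(BJ)/def2-SVP, ωB97X-D/def2-TZVP//B3LYP-D3(BJ)/def2-SVP moves the barrier, counted from the reactant at its lowest located minimum, by 0.6 kcal/mol, which counts as about the same, both in electronic energy in the gas phase.

Continuum solvent models enter last. Going from the gas phase to a conductor-like polarizable continuum model of acetonitrile at B3LYP-D3(BJ)/def2-SVP, in electronic energy, moves the barrier, counted from the reactant at its lowest located minimum, by 0.5 kcal/mol, which counts as about the same, and going from the gas phase to the SMD (solvation model based on density) continuum model of acetonitrile at B3LYP-D3(BJ)/def2-SVP, in electronic energy, moves the barrier, counted from the reactant at its lowest located minimum, by 0.0 kcal/mol, which counts as about the same. Going from the gas phase to a conductor-like polarizable continuum model of toluene at B3LYP-D3(BJ)/def2-SVP, in electronic energy, moves the barrier, counted from the reactant at its lowest located minimum, by 0.2 kcal/mol, which counts as about the same, and going from the gas phase to the SMD (solvation model based on density) continuum model of toluene at B3LYP-D3(BJ)/def2-SVP, in electronic energy, moves the barrier, counted from the reactant at its lowest located minimum, by 0.0 kcal/mol, which counts as about the same.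

Now to where the step leads. The path ends with a reaction energy of 3.3 kcal/mol in electronic energy between the minima at the two ends of the path at ωB97M-V/def2-TZVP//B3LYP-D3(BJ)/def2-SVP in the gas phase. The same path shows a reaction energy of 4.8 kcal/mol in electronic energy between the minima at the two ends of the path at B3LYP-D3(BJ)/def2-SVP in the gas phase. The two molecules show a reaction energy of 3.2 kcal/mol in electronic energy between the separate, relaxed molecules of the two sides at ωB97M-V/def2-TZVP//B3LYP-D3(BJ)/def2-SVP in the gas phase. The blind forecast of -3.0 kcal/mol for the reaction energy in electronic energy between the separate, relaxed molecules of the two sides at ωB97M-V/def2-TZVP//B3LYP-D3(BJ)/def2-SVP in the gas phase came out 6.2 kcal/mol too low.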